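Two bonds have to be made in `FC(F)(F)/[CH:5]=[CH:1]/[CH:3]=[CH2:2].c1cncc(C[CH:8]=[O:7])c1>>FC(F)(F)[C@H:5]1[CH:1]=[CH:3][CH2:2][O:7][C@H:8]1Cc1cccnc1`: C5-C8 forms and C2-O7 forms. I see no drawn connection disappear. C8-O7 drops to a single bond. C5-C1 drops to a single bond. C3-C2 drops to a single bond. C1-C3 rises to a double bond.

As drawn, from left to right, this step is a hetero-Diels-Alder reaction of a diene with a heterodienophile.

C5 carries the trifluoromethyl group. C8 carries the methylene link to the pyridine ring. The product is a six-membered ring holding O7.

At the saddle point the reacting atoms form a ring of six atoms, and the shape is endo. I take that saddle point and the minima on both sides as optimised at B3LYP-D3(BJ)/def2-SVP in gas phase. Every other level I use is a single point on those geometries.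

Two questions are open. How high is the barrier at each level? How far does each number lie from the one at the geometry's own level?

Energies are given in electronic energy at B3LYP-D3(BJ)/def2-SVP in the gas phase and a barrier is counted from the separated molecules, unless something else is named.

I start with the geometry's own level. The calculation gives a barrier of 15.2 kcal/mol in electronic energy above the separated molecules at B3LYP-D3(BJ)/def2-SVP in the gas phase. Between the two sides I get a reaction energy that comes to -27.8 kcal/mol in electronic energy between the separate, relaxed molecules of the two sides at B3LYP-D3(BJ)/def2-SVP in the gas phase.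

Now, on those geometries, I find a barrier of 14.3 kcal/mol in electronic energy above the separated molecules at B3LYP-D3(BJ)/6-31G(d)//B3LYP-D3(BJ)/def2-SVP in the gas phase. For the two sides there is a reaction energy that comes to -27.5 kcal/mol in electronic energy between the separate, relaxed molecules of the two sides at B3LYP-D3(BJ)/6-31G(d)//B3LYP-D3(BJ)/def2-SVP in the gas phase. And the shift? In electronic energy in the gas phase, the change from B3LYP-D3(BJ)/def2-SVP to B3LYP-D3(BJ)/6-31G(d)//B3LYP-D3(BJ)/def2-SVP moves the barrier, counted from the separated molecules, by 0.9 kcal/mol: the two values count as about the same.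

Next, on the same geometries, I find a barrier of 17.2 kcal/mol in electronic energy above the separated molecules at M06-2X/6-31G(d)//B3LYP-D3(BJ)/def2-SVP in the gas phase. The two sides come out with a reaction energy that comes to -34.9 kcal/mol in electronic energy between the separate, relaxed molecules of the two sides at M06-2X/6-31G(d)//B3LYP-D3(BJ)/def2-SVP in the gas phase. What is the shift? In electronic energy in the gas phase, the change from B3LYP-D3(BJ)/def2-SVP to M06-2X/6-31G(d)//B3LYP-D3(BJ)/def2-SVP raises the barrier, counted from the separated molecules, by 2.0 kcal/mol.

I keep going on those geometries and note a barrier of 20.4 kcal/mol in electronic energy above the separated molecules at M06-2X/6-311+G(d,p)//B3LYP-D3(BJ)/def2-SVP in the gas phase. Across the step I note a reaction energy that comes to -29.8 kcal/mol in electronic energy between the separate, relaxed molecules of the two sides at M06-2X/6-311+G(d,p)//B3LYP-D3(BJ)/def2-SVP in the gas phase. And its shift? In electronic energy in the gas phase, the change from B3LYP-D3(BJ)/def2-SVP to M06-2X/6-311+G(d,p)//B3LYP-D3(BJ)/def2-SVP raises the barrier, counted from the separated molecules, by 5.2 kcal/mol.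

Then, on the same geometries, the step shows a barrier of 18.6 kcal/mol in electronic energy above the separated molecules at ωB97X-D/def2-SVP//B3LYP-D3(BJ)/def2-SVP in the gas phase. Its two sides show a reaction energy that comes to -33.7 kcal/mol in electronic energy between the separate, relaxed molecules of the two sides at ωB97X-D/def2-SVP//B3LYP-D3(BJ)/def2-SVP in the gas phase. The shift now? In electronic energy in the gas phase, the change from B3LYP-D3(BJ)/def2-SVP to ωB97X-D/def2-SVP//B3LYP-D3(BJ)/def2-SVP raises the barrier, counted from the separated molecules, by 3.4 kcal/mol.

Last, on those geometries, I write down a barrier of 24.2 kcal/mol in electronic energy above the separated molecules at ωB97X-D/def2-TZVP//B3LYP-D3(BJ)/def2-SVP in the gas phase. Beside it goes a reaction energy that comes to -25.9 kcal/mol in electronic energy between the separate, relaxed molecules of the two sides at ωB97X-D/def2-TZVP//B3LYP-D3(BJ)/def2-SVP in the gas phase. One shift remains. In electronic energy in the gas phase, the change from B3LYP-D3(BJ)/def2-SVP to ωB97X-D/def2-TZVP//B3LYP-D3(BJ)/def2-SVP raises the barrier, counted from the separated molecules, by 9.0 kcal/mol.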